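One bond has to be made in `C[C:5](/[CH:3]=[CH:4]/F)=[N+:8]=[N-:7]>>C[C:5]1=[CH:3][C@@H:4](F)[N:7]=[N:8]1`, C4-N7, and none has to be broken outright; the other drawn changes are changes of bond order. The step drawn here, read from left to right, is a 1,5-electrocyclisation of a vinyldiazo compound to a 3H-pyrazole. The reactant is a diazo compound: C5 carries a methyl group and the vinyl arm, and is joined through N8 to the terminal nitrogen N7, with a formal positive charge on N8 and a formal negative charge on N7. In the arm, C3 bears one hydrogen and C4 bears one hydrogen and a fluorine, the alkene being drawn E. N7 bonds to C4, and C4-C3 drops to a single bond, C3-C5 rises to a double bond, and C5-N8 drops to a single bond. The product is an uncharged five-membered ring, in which C4 is now a stereocentre bearing fluorine, hydrogen and N7. Geometries from B3LYP-D3(BJ)/def2-SVP; on them electronic energies in the gas phase, barriers from the reactant at its lowest located minimum. This step's barrier reads 25.8 kcal/mol at B3LYP-D3(BJ)/def2-SVP and 25.5 kcal/mol at B3LYP-D3(BJ)/def2-TZVP, a move by -0.3 kcal/mol. The median move among 99 steps of its class computed alike is +0.1 kcal/mol; eight of ten of those steps lie between -0.5 kcal/mol and +0.4 kcal/mol: this step lies inside that span. The class's median move, +0.1 kcal/mol, is slight, and the allowance is what counts; the B3LYP-D3(BJ)/def2-TZVP barrier of a next step computed alike is estimated from its B3LYP-D3(BJ)/def2-SVP barrier by adding the class's median, and 0.6 kcal/mol is the allowance: among the steps counted the allowance covered eight of ten or more. This step's own barriers, 25.8 kcal/mol at B3LYP-D3(BJ)/def2-SVP and 25.5 kcal/mol at B3LYP-D3(BJ)/def2-TZVP, differ by 0.3 kcal/mol; with the median added the sum reads 25.9 kcal/mol and misses by 0.4 kcal/mol: within the allowance; on this step the median added makes the miss larger, not smaller. The 99 steps counted do not include this step.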